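What happens at the labelled atoms of the step `O=C[C:8]([CH:4]=[CH2:5])=[CH2:7].C[C:1](c1ccco1)=[S:2]>>C[C@:1]1(c2ccco2)[CH2:7][C:8](C=O)=[CH:4][CH2:5][S:2]1`, and what barrier does it have?

In `O=C[C:8]([CH:4]=[CH2:5])=[CH2:7]` a formyl group sits on C8, an inner carbon of the diene; C8 also carries the methylene end C7 and is joined to C4, whose double bond runs to the other methylene end, C5. In `C[C:1](c1ccco1)=[S:2]` the thiocarbonyl carbon C1 bears a methyl group and a furan ring, attached through the ring carbon next to the ring oxygen, and its double bond runs to S2. As drawn, from left to right, this step is a hetero-Diels-Alder reaction of a diene with a thiocarbonyl compound.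

Two bonds form: C7-C1 joins one diene end to the thiocarbonyl carbon, and C5-S2 joins the other diene end to sulfur. The C1-S2 bond drops to a single bond, C7-C8 and C4-C5 each drop to a single bond, and C8-C4 rises to a double bond. The product `C[C@:1]1(c2ccco2)[CH2:7][C:8](C=O)=[CH:4][CH2:5][S:2]1` holds a new six-membered ring of one sulfur and five carbons. In it C1 is a stereocentre drawn in one configuration, bearing the methyl group, the furan ring, S2 and C7, and the formyl group stands on the new double bond at C8.

Both barriers are electronic energies in the gas phase, counted from the separated molecules, on geometries from B3LYP-D3(BJ)/def2-SVP. This step's numbers are for its exo transition state. From M06-2X/def2-TZVP to ωB97M-V/def2-TZVP this step's barrier goes from 11.6 kcal/mol to 12.4 kcal/mol: by +0.8 kcal/mol. In its class 148 steps are computed alike, median move +0.6 kcal/mol; between -0.5 kcal/mol and +1.2 kcal/mol fall eight of ten moves: this step lies inside that span. A median move of +0.6 kcal/mol is less than the scatter around it: the allowance counts for more than the median; on a next step computed alike the M06-2X/def2-TZVP barrier and the class's median together estimate the barrier that ωB97M-V/def2-TZVP would give, allowance 1.1 kcal/mol: eight of ten or more of the counted steps lay inside. Taken as it is, this step's barrier at M06-2X/def2-TZVP misses the one at ωB97M-V/def2-TZVP by 0.8 kcal/mol; the sum with the median, 12.2 kcal/mol, is 0.2 kcal/mol off, within the allowance. The 148 steps counted include this step.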